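Start at the trifluoromethyl end of `FC(F)(F)c1ccccc1[C:5]([N:2]1[CH2:1]C2=C(CN(c3ccc(OCc4ccccc4)nn3)C2)[CH2:3]1)=[O:4]`, compound P. That group sits on a benzene ring, and the neighbouring ring carbon carries the carbonyl carbon C5, which bears O4 and N2. N2 lies in a five-membered ring, bonded there to the methylene carbons C1 and C3. This ring shares a carbon-carbon double bond with a second five-membered ring, whose nitrogen carries a pyridazine ring with a benzyloxy group. Now take `CC(C)[C@H](N)[C:6]([N:7]1[CH2:8]Cn2c(nc(-c3ccc(F)cc3)c2Nc2ccc(F)cc2)[CH2:10]1)=[O:9]`, compound Q, from its isopropyl end. The isopropyl group is bonded to a carbon bearing an amino group, and that carbon is bonded to the carbonyl carbon C6, which bears O9 and N7. N7 lies in a six-membered ring, bonded there to the methylene carbons C8 and C10. That ring is fused to an imidazole ring, which carries a fluorophenyl group on a carbon and a fluorophenylamino group on the adjacent carbon. In each the step is a turn about the bond from carbon to nitrogen of a tertiary amide. At the moving part, both drawings show a carbonyl carbon bonded to a ring nitrogen that has a methylene carbon on each side. Behind the energies and geometries stands OrbMol v2, a neural network potential. The drawings part in three places: C5 carries an aromatic ring where C6 carries an aliphatic carbon, the nitrogen sits in a five-membered ring in compound P and a six-membered ring in compound Q, and in compound Q C8 is bonded to a methylene carbon while C10 is bonded to an imidazole carbon. Take compound P first. The side of O4 of compound P is held by C3 in the first minimum and by C1 in the second minimum. In the first minimum C5-N2 of compound P is 1.35 Å, at the saddle point 1.43 Å, in the second minimum 1.35 Å. Values are gas-phase electronic energy, counted from the first minimum. The rotation requires a climb of 21.0 kcal/mol to the saddle point for compound P. One starting conformer of each molecule was followed. The end of compound P lies at 0.2 kcal/mol against the start, which counts as level. C3 and C1 of compound P are alike in the drawing, so any gap between the ends comes from the shape of the rest. OrbMol v2 was fitted to ωB97M-V/def2-TZVPD. The answer for the other molecule follows in the same order. In the first minimum C8 of compound Q stands on the side of O9, and in the second minimum C10 does. C6-N7 of compound Q is 1.37 Å in the first minimum, 1.45 Å at the transition state and 1.37 Å in the second minimum. The rotation here requires a barrier of 14.2 kcal/mol for compound Q. A single transition state was computed per molecule, and others may exist. End minus start of compound Q is 0.9 kcal/mol, too little to call one the lower. Compound P has the higher barrier, 6.8 kcal/mol above that of compound Q. The pyridazine ring of compound P and the fluorophenyl groups of compound Q stand at the far ends of their ring systems. These molecules differ in more than the groups beside the axis.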